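`C[CH2:3][OH:7].Fc1c(F)c(F)c([C:8](C(F)(F)F)=[O:1])c(F)c1F`

Look at what sits on the reacting atoms before you look at anything else. On the left you have a small alcohol: C3 carries a methyl group, the hydroxyl oxygen O7 and the hydrogen H3, and O7 carries H7. The other molecule is a ketone. Its carbonyl carbon C8, double-bonded to O1, carries a trifluoromethyl group and a phenyl ring with five fluorines on it. Here is the step as drawn: `C[CH2:3][OH:7].Fc1c(F)c(F)c([C:8](C(F)(F)F)=[O:1])c(F)c1F>>C[CH:3]=[O:7].Fc1c(F)c(F)c([C@@H:8](C(F)(F)F)[OH:1])c(F)c1F`.

What changes across the arrow? Follow the two named hydrogens: H3 moves from C3 to C8, and H7 moves from O7 to O1. Two bonds form, H3-C8 and H7-O1, and two break, H3-C3 and O7-H7. C3-O7 rises to a double bond, and C8-O1 drops to a single bond. The step drawn here, read from left to right, is an uncatalysed transfer of two hydrogens from an alcohol to a carbonyl group.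

Two questions are open for you now. How high is the barrier of this step, and how much does that number depend on the level you choose? The saddle point and the minima on both sides were optimised at B3LYP-D3(BJ)/def2-SVP, and each of the other levels is a single point on those geometries. Unless the sentence names something else, read every energy as electronic energy at B3LYP-D3(BJ)/def2-SVP in the gas phase and every barrier as measured from the separated molecules.

What do the other levels do to the barrier? Begin with the level that keeps the basis set of the geometry's own level and changes the functional. Going from B3LYP-D3(BJ)/def2-SVP to PBE0-D3(BJ)/def2-SVP//B3LYP-D3(BJ)/def2-SVP, in electronic energy in the gas phase, lowers the barrier, counted from the separated molecules, by 2.0 kcal/mol. And if you keep that functional and change the basis set? Going from B3LYP-D3(BJ)/def2-SVP to PBE0-D3(BJ)/def2-TZVP//B3LYP-D3(BJ)/def2-SVP, in electronic energy in the gas phase, raises the barrier, counted from the separated molecules, by 3.3 kcal/mol. Now keep that basis set and change the functional once again. Going from B3LYP-D3(BJ)/def2-SVP to M06-2X/def2-TZVP//B3LYP-D3(BJ)/def2-SVP, in electronic energy in the gas phase, raises the barrier, counted from the separated molecules, by 8.3 kcal/mol.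

Where does that leave the barriers themselves? Your starting point is a barrier that comes to 13.3 kcal/mol above the separated molecules, in electronic energy at B3LYP-D3(BJ)/def2-SVP in the gas phase. The first single point gives a barrier that comes to 11.3 kcal/mol above the separated molecules, in electronic energy at PBE0-D3(BJ)/def2-SVP//B3LYP-D3(BJ)/def2-SVP in the gas phase. The second brings a barrier that comes to 16.6 kcal/mol above the separated molecules, in electronic energy at PBE0-D3(BJ)/def2-TZVP//B3LYP-D3(BJ)/def2-SVP in the gas phase. The third brings a barrier that comes to 21.6 kcal/mol above the separated molecules, in electronic energy at M06-2X/def2-TZVP//B3LYP-D3(BJ)/def2-SVP in the gas phase.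

And the two ends of the step, the alcohol and ketone on one side and their products on the other? The geometry's own level gives a reaction energy of -10.3 kcal/mol between the separate, relaxed molecules of the two sides, in electronic energy at B3LYP-D3(BJ)/def2-SVP in the gas phase. In the same order as before, you then have a reaction energy of -10.6 kcal/mol between the separate, relaxed molecules of the two sides, in electronic energy at PBE0-D3(BJ)/def2-SVP//B3LYP-D3(BJ)/def2-SVP in the gas phase, followed by a reaction energy of -9.8 kcal/mol between the separate, relaxed molecules of the two sides, in electronic energy at PBE0-D3(BJ)/def2-TZVP//B3LYP-D3(BJ)/def2-SVP in the gas phase. The last of the levels gives a reaction energy of -11.2 kcal/mol between the separate, relaxed molecules of the two sides, in electronic energy at M06-2X/def2-TZVP//B3LYP-D3(BJ)/def2-SVP in the gas phase.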